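`c1cc(/[N:9]=[CH:7]/[C:2]2=[C:1]([CH3:8])CCC2)ccn1`

H8-N9 has to be made and H8-C8 has to be broken in `c1cc(/[N:9]=[CH:7]/[C:2]2=[C:1]([CH3:8])CCC2)ccn1>>c1cc([NH:9]/[CH:7]=[C:2]2/CCC[C:1]2=[CH2:8])ccn1`. The step drawn here, read from left to right, is a [1,5] sigmatropic shift of hydrogen from a methyl group, cis to the imine carbon and facing the lone pair of nitrogen, to the nitrogen of a 1-azadiene, giving a dienamine. The reactant is an imine of a cyclopentene. Its ring double bond is C1-C2, with the methyl carbon C8 on C1 and the imine carbon C7 on C2. The imine nitrogen N9 bears a pyridine ring, attached through the carbon para to the ring nitrogen. The product is built on a saturated five-membered carbocycle, with exocyclic double bonds on the adjacent ring carbons C1 and C2. On the product side, C8-C1 rises to a double bond and C2-C7 rises to a double bond. C1-C2 drops to a single bond, and C7-N9 drops to a single bond. In the reactant, H8 is one of three hydrogens on C8. The other two remain on C8, which is a terminal methylene carbon in the product. N9 carries no hydrogen in the reactant and carries the former H8 in the product, where it is a secondary amine nitrogen. C1 and C2 carry no hydrogen on either side. Across the C2-C7 double bond of the product, N9 is drawn cis to C1. The class is one in which one molecule becomes another; a single level serves throughout, B3LYP-D3(BJ)/def2-SVP in the gas phase, for geometries and harmonic frequencies too; for both reaction energies the reactant side's energy is taken off the product side's: a difference between the reactant and the product, each at its lowest located minimum; each species counts as an ideal gas at 1 atm, 298.15 K. This step has an electronic reaction energy of 1.4 kcal/mol; in free energy it stands at 3.0 kcal/mol: a correction of +1.6 kcal/mol. By itself the entropy term is +0.9 kcal/mol: no molecule is gained or lost, so little free motion is traded for vibration or back; the remaining +0.7 kcal/mol of the correction comes from zero-point energy and thermal enthalpy. Whatever the class, over 14,077 computed steps in which one molecule becomes another, the largest with 26 non-hydrogen atoms, around a median of 0.0 kcal/mol, four in five of the corrections lie from -1.7 kcal/mol to +2.8 kcal/mol; without a class to go by, the estimate is the electronic reaction energy itself, give or take 2.8 kcal/mol. Counting this class alone, 71 steps give a median correction of +1.2 kcal/mol, four in five between +0.7 kcal/mol and +2.0 kcal/mol; this step's own correction lies inside that range. Knowing the class sharpens the estimate: add 1.2 kcal/mol to the electronic reaction energy of a further step to reach the one in free energy, margin 0.8 kcal/mol, as far as that range reaches from the median; the margins told here describe the correction's spread, not the reaction energy's accuracy. On this step the coarser rule adds nothing: 1.4 kcal/mol against 3.0 kcal/mol computed, 1.6 kcal/mol apart, inside the coarser rule's margin of 2.8 kcal/mol. Worked with the class's median, 1.4 kcal/mol plus 1.2 kcal/mol comes to 2.6 kcal/mol, 0.4 kcal/mol from the computed 3.0 kcal/mol, inside the class's margin of 0.8 kcal/mol; the nearer estimate is the class's.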